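The bonds that have to be made and changed are named by the atom labels in `[H]/[N:6]=[CH:7]\O.C/[CH:1]=[CH:9]\N>>C[CH:1]1[NH:6][CH:7](O)[CH:9]1N`. Sorted by what happens to the bonds, this step stands with steps that start from two molecules, from a public data set, recomputed alike, in which likewise a carbon-carbon bond forms, a carbon-nitrogen bond forms, a carbon-carbon double bond becomes a single bond and a carbon-nitrogen double bond becomes a single bond. Membership goes by the changing bonds and by which of them share an atom, not by what else the molecules bear; the largest member has 10 non-hydrogen atoms. Both reactants are open-chain and neutral. One molecule, `[H]/[N:6]=[CH:7]\O`, has a double bond between N6 and C7. N6 bears one hydrogen; C7 bears one hydrogen and a hydroxyl group. The other, `C/[CH:1]=[CH:9]\N`, has a double bond between C1 and C9. C1 bears a methyl group and one hydrogen; C9 bears an amino group and one hydrogen. Two bonds form, each joining an atom of one molecule to an atom of the other: C9-C7 links the amino-bearing carbon to the hydroxyl-bearing carbon, and C1-N6 links the methyl-bearing carbon to the nitrogen. In the same step C9-C1 drops to a single bond, and C7-N6 drops to a single bond. The product, `C[CH:1]1[NH:6][CH:7](O)[CH:9]1N`, holds a new four-membered ring of one nitrogen and three carbons, in which N6 bears one hydrogen, C1 the methyl group, C7 the hydroxyl group and C9 the amino group, each of these carbons with one hydrogen. On geometries from B3LYP-D3(BJ)/def2-SVP throughout: electronic energies in the gas phase, with barriers from the separated molecules. At B3LYP/def2-SVP this step's barrier is 70.5 kcal/mol, at B3LYP-D3(BJ)/def2-SVP 64.4 kcal/mol: a move by -6.1 kcal/mol. That move has a median of -7.2 kcal/mol in its class (85 steps computed alike) and runs from -8.4 kcal/mol to -5.9 kcal/mol in eight of ten: this step lies inside that span. What carries over to a next step computed alike is the barrier at B3LYP/def2-SVP plus the class's median, with an allowance of 1.3 kcal/mol, as an estimate of the barrier at B3LYP-D3(BJ)/def2-SVP: of the steps counted, eight of ten or more bear that out. If nothing is added, this step's barrier at B3LYP/def2-SVP is 6.1 kcal/mol off the one at B3LYP-D3(BJ)/def2-SVP; the class's median added gives a sum of 63.3 kcal/mol, 1.1 kcal/mol away: within the allowance. The 85 steps counted include this step.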